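What happens to the bonds when this nitrile oxide meets this alkene, and how high is the barrier?

Good place to begin: the drawing itself, with its atom labels, `N#C[C:7]#[N+:9][O-:5].N#C/[CH:2]=[CH:1]/C(F)(F)F>>N#C[C:7]1=[N:9][O:5][C@@H:2](C#N)[C@@H:1]1C(F)(F)F`. On the left stands a chain of three atoms, C7, N9 and O5. C7 carries a cyano group and is joined to N9 by a triple bond. N9 bears a formal positive charge, and O5, at the end of the chain, bears a formal negative charge. The partner on the right is an alkene whose two carbons are C1 and C2. C2 carries a cyano group, C1 carries a trifluoromethyl group, and each of them also carries one hydrogen. The cyano group and the trifluoromethyl group stand trans across the double bond.

Now look at the two ends of the chain and at the two alkene carbons. In the product, C7 is joined to C1, and O5 is joined to C2. So the carbon with the trifluoromethyl group ends up on the carbon of the chain, and the carbon with the cyano group ends up on oxygen. Two bonds form, C7-C1 and O5-C2. C7-N9 drops to a double bond, and C1-C2 drops to a single bond. N9-O5 is drawn single on both sides. The formal charges on N9 and O5 are gone from the product as drawn. No bond inside either cyano group or inside the trifluoromethyl group changes as drawn. In the product, C1 is bonded to C2, C7, the trifluoromethyl group and a hydrogen, while C2 is bonded to C1, O5, its cyano group and a hydrogen. All of this belongs to one step, and at its saddle point the reacting atoms form a ring of five atoms, three from the chain and two from the alkene.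

Each number in a solvent rests on single points at the gas-phase geometries, in electronic energy at B3LYP-D3(BJ)/def2-SVP, and is set against the gas phase; the barrier is counted from the complex of the two partners; up to 0.5 kcal/mol counts as about the same. For this step the calculation finds a barrier of 15.0 kcal/mol in the gas phase. For acetonitrile, the conductor-like model raises the barrier by 0.3 kcal/mol; SMD raises it by 0.5 kcal/mol: both count as about the same as in the gas phase. For toluene, the conductor-like model raises the barrier by 0.2 kcal/mol; SMD raises it by 0.9 kcal/mol: the first counts as about the same as in the gas phase. Acetonitrile and toluene leave the barrier about where the other does, 0.1 kcal/mol apart, both in the conductor-like model. Charges are IAO charges. The labelled atoms are C7, N9 and O5 of the chain and C1 and C2 of the alkene, and at them C7-C1 and O5-C2 form, C7-N9 drops to a double bond and C1-C2 drops to a single bond. At the transition state the labelled atoms bear 0.15 e less charge, signs aside, than at the reactant end of the path. Of every 100 steps computed alike whose labelled atoms bear over 0.10 e less charge, signs aside, at the transition state, acetonitrile in the conductor-like model lowers the barrier in 31, leaves it about the same in 35 and raises it in 34: this step is one of the 35 with about the same barrier; in SMD acetonitrile leaves this step's barrier about the same.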